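Here is the step on the board today: `CC(C)/[N:7]=[C:3](\C)[N-:1][N+:2]#[C:4]c1cc(F)cc(F)c1>>CC(C)[n:7]1[c:3](C)[n:1][n:2][c:4]1-c1cc(F)cc(F)c1`. Begin with the groups around the reacting atoms. N7 carries an isopropyl group, C3 carries a methyl group, and C4 carries a phenyl ring with two fluorine atoms. Between C3 and C4 runs a chain of two nitrogens, with a formal negative charge on N1 and a formal positive charge on N2.

The step drawn here, read from left to right, is a ring closure of an N-imidoyl nitrile imine to a 4H-1,2,4-triazole.

Which bond has to form? C4-N7 alone, and it closes a five-membered ring of N7, C3, N1, N2 and C4. What else changes in the drawing? N1-C3 rises to a double bond, C3-N7 drops to a single bond, and C4-N2 drops to a double bond.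

So how far has each bond moved at the transition state, and what happens to the charge on the two atoms that meet? A word on terms: by bond order is meant the Wiberg bond order in the IAO basis, by charge the IAO charge, at B3LYP-D3(BJ)/def2-SVP. The optimised saddle point has C4-N7 measuring 2.49 Å at the transition state and a bond order of 0.18 for C4-N7. Around the chain you find a bond order of 1.12 for N1-C3, a bond order of 2.18 for C4-N2 and a bond order of 1.73 for C3-N7. C4-N7 has made 11% of its change in bond order. In the product you see C4-N7 measuring 1.39 Å at the product end of the path.

Now the charges, atom by atom. The carbon shows a charge of 0.08 e on C4 at the reactant end of the path and a charge of 0.13 e on C4 at the transition state. The nitrogen shows a charge of -0.38 e on N7 at the reactant end of the path and a charge of -0.35 e on N7 at the transition state.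

Where on the path does that put you? The transition state is early.

How high is the climb? Energies come next, and here the level is ωB97M-V/def2-TZVP//B3LYP-D3(BJ)/def2-SVP in the gas phase, energies are told in free energy (harmonic, 1 M) and a barrier is measured from the minimum at the reactant end of the path, save where something else is named. The calculation arrives at a barrier that comes to 4.6 kcal/mol in free energy (harmonic, 1 M) above the minimum at the reactant end of the path at ωB97M-V/def2-TZVP//B3LYP-D3(BJ)/def2-SVP in the gas phase.

And where does the step end? The ring closure finishes with a reaction energy that comes to -55.1 kcal/mol in free energy (harmonic, 1 M) between the minima at the two ends of the path at ωB97M-V/def2-TZVP//B3LYP-D3(BJ)/def2-SVP in the gas phase.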